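`COC(=O)[C:9](/[CH:8]=[CH:3]\[CH:2]=[CH2:7])=[C:5]=O`

Read from the drawing, C9 bears the ester group and stands in a double bond to C5, the ketene carbon, which also holds the oxygen in a double bond. On its remaining side C9 is joined to C8, the start of a chain C8, C3, C2, C7 with double bonds at C8-C3 and C2-C7, and C7 is a methylene end. The reaction is drawn as `COC(=O)[C:9](/[CH:8]=[CH:3]\[CH:2]=[CH2:7])=[C:5]=O>>COC(=O)[C:9]1=[CH:8][CH:3]=[CH:2][CH2:7][C:5]1=O`. The step drawn here, read from left to right, is a six-electron ring closure of a dienylketene to a cyclohexa-2,4-dienone.

C7 is joined to C5 on the right-hand side, so a ring of six atoms closes: C5, C9, C8, C3, C2 and C7. The new bond is C5-C7. C5-C9 drops to a single bond, C9-C8 rises to a double bond, C8-C3 drops to a single bond, C3-C2 rises to a double bond and C2-C7 drops to a single bond. The ester group stays on C9, now a ring atom beside the ketone carbon C5, and C7 is now a ring methylene.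

The saddle point and the minima on both sides were optimised at B3LYP-D3(BJ)/def2-SVP, and every other level named here is a single point on those structures. How far does the barrier move when only the basis set changes? How far does it move when functional and basis set change at once? And what reaction energy does each level give?

As a convention for all that comes, the level is B3LYP-D3(BJ)/def2-SVP in the gas phase and the energies are given in electronic energy, unless something else is named; a barrier is counted from the reactant at its lowest located minimum.

Begin with the basis set alone. In electronic energy in the gas phase, the change from B3LYP-D3(BJ)/def2-SVP to B3LYP-D3(BJ)/6-31G(d)//B3LYP-D3(BJ)/def2-SVP moves the barrier, counted from the reactant at its lowest located minimum, by 0.9 kcal/mol, which counts as about the same. A second basis set is next, again on its own. In electronic energy in the gas phase, the change from B3LYP-D3(BJ)/def2-SVP to B3LYP-D3(BJ)/def2-TZVP//B3LYP-D3(BJ)/def2-SVP raises the barrier, counted from the reactant at its lowest located minimum, by 1.1 kcal/mol. Two levels remain that differ from the geometry's own in functional and basis set alike. In electronic energy in the gas phase, the change from B3LYP-D3(BJ)/def2-SVP to PBE0-D3(BJ)/def2-TZVP//B3LYP-D3(BJ)/def2-SVP moves the barrier, counted from the reactant at its lowest located minimum, by 0.5 kcal/mol, which counts as about the same. The second of the two comes now. In electronic energy in the gas phase, the change from B3LYP-D3(BJ)/def2-SVP to ωB97X-D/def2-TZVP//B3LYP-D3(BJ)/def2-SVP raises the barrier, counted from the reactant at its lowest located minimum, by 3.1 kcal/mol.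

The barriers themselves come next, taken in the same order of levels and opened with the geometry's own. Keeping the structures of the saddle point and of the minima on both sides as B3LYP-D3(BJ)/def2-SVP gave them, the barrier in electronic energy above the reactant at its lowest located minimum in the gas phase is 11.0 kcal/mol at B3LYP-D3(BJ)/def2-SVP, 10.0 kcal/mol at B3LYP-D3(BJ)/6-31G(d), 12.1 kcal/mol at B3LYP-D3(BJ)/def2-TZVP, 10.5 kcal/mol at PBE0-D3(BJ)/def2-TZVP and 14.1 kcal/mol at ωB97X-D/def2-TZVP.

Now the reaction energies, level by level in that order. The closure of the ring comes with a reaction energy in electronic energy between the separate, relaxed molecules of the two sides at B3LYP-D3(BJ)/def2-SVP in the gas phase that comes to -20.2 kcal/mol. Next comes a reaction energy in electronic energy between the separate, relaxed molecules of the two sides at B3LYP-D3(BJ)/6-31G(d)//B3LYP-D3(BJ)/def2-SVP in the gas phase that comes to -21.7 kcal/mol. The calculation then arrives at a reaction energy in electronic energy between the separate, relaxed molecules of the two sides at B3LYP-D3(BJ)/def2-TZVP//B3LYP-D3(BJ)/def2-SVP in the gas phase that comes to -17.5 kcal/mol. Beside these stands a reaction energy in electronic energy between the separate, relaxed molecules of the two sides at PBE0-D3(BJ)/def2-TZVP//B3LYP-D3(BJ)/def2-SVP in the gas phase that comes to -22.3 kcal/mol. Finally there is a reaction energy in electronic energy between the separate, relaxed molecules of the two sides at ωB97X-D/def2-TZVP//B3LYP-D3(BJ)/def2-SVP in the gas phase that comes to -21.0 kcal/mol.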